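`CC[CH:1]=[N+:7]=[N-:8].COC[C:5]#[CH:2]`

Reading the drawing first: an ethyl group sits on the diazo carbon C1 of `CCC=[N+]=[N-]`, and a methoxymethyl group sits on the inner alkyne carbon C5 of `[CH:2]#[C:5]COC`, while the terminal carbon C2 bears a hydrogen. The whole step as drawn: `CC[CH:1]=[N+:7]=[N-:8].COC[C:5]#[CH:2]>>CC[C@H:1]1[N:7]=[N:8][C:5](COC)=[CH:2]1`. Two bonds form, C1-C2 and N8-C5. C1-N7 drops to a single bond, and C2-C5 drops to a double bond. The product is a ring of five atoms, with the ethyl group on C1 and the methoxymethyl group on C5.

The step drawn here, read from left to right, is a 1,3-dipolar cycloaddition of a diazo compound to an alkyne.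

The forecaster thought the dipole reactive and the terminal alkyne a decent partner. The forecaster reasoned that an ether-bearing alkyne would be weakly polarized. It judged the electronic match fair but not strong. It expected some cost for bending the diazo unit and the alkyne toward the ring. For the energy of the whole step, the forecaster reasoned that two pi bonds would be exchanged for two new sigma bonds. It thought the diazo compound a high-energy species, so it expected the step to run energetically downhill.

Now for the energies. Unless something else is named, an energy here is an electronic energy at ωB97M-V/def2-TZVP on geometries from B3LYP-D3(BJ)/def2-SVP in the gas phase and a barrier is counted from the separated molecules. The calculation arrives at an 11.7 kcal/mol barrier at ωB97M-V/def2-TZVP//B3LYP-D3(BJ)/def2-SVP in the gas phase, in electronic energy, above the separated molecules. The blind forecast of 14.0 kcal/mol for the barrier in electronic energy above the separated molecules at ωB97M-V/def2-TZVP//B3LYP-D3(BJ)/def2-SVP in the gas phase was 2.3 kcal/mol too high.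

Next question for my notes: what happens to that barrier on the same structures with other methods? Across the set, the barrier in electronic energy above the separated molecules in the gas phase, always with the saddle point and the minima on both sides as optimised at B3LYP-D3(BJ)/def2-SVP, comes to 8.2 kcal/mol at B3LYP-D3(BJ)/def2-SVP, 6.7 kcal/mol at B3LYP-D3(BJ)/6-31G(d), 7.4 kcal/mol at PBE0-D3(BJ)/def2-SVP, 9.2 kcal/mol at PBE0-D3(BJ)/def2-TZVP and 11.7 kcal/mol at ωB97M-V/def2-TZVP. Now each against the level that supplied the geometries. Going from B3LYP-D3(BJ)/def2-SVP to B3LYP-D3(BJ)/6-31G(d)//B3LYP-D3(BJ)/def2-SVP, in electronic energy in the gas phase, lowers the barrier, counted from the separated molecules, by 1.5 kcal/mol. Swapping the functional instead, going from B3LYP-D3(BJ)/def2-SVP to PBE0-D3(BJ)/def2-SVP//B3LYP-D3(BJ)/def2-SVP, in electronic energy in the gas phase, moves the barrier, counted from the separated molecules, by 0.8 kcal/mol: the two values count as about the same.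

Last come the continuum solvent shifts. The barrier, counted from the separated molecules, rises by 1.1 kcal/mol on the way from the gas phase into a conductor-like polarizable continuum model of acetonitrile, at B3LYP-D3(BJ)/def2-SVP, in electronic energy. In the other model of that solvent, the barrier, counted from the separated molecules, moves by 0.2 kcal/mol on the way from the gas phase into the SMD (solvation model based on density) continuum model of acetonitrile, at B3LYP-D3(BJ)/def2-SVP, in electronic energy: the two values count as about the same. Switching solvent, the barrier, counted from the separated molecules, moves by 0.6 kcal/mol on the way from the gas phase into a conductor-like polarizable continuum model of toluene, at B3LYP-D3(BJ)/def2-SVP, in electronic energy: the two values count as about the same. For the final pairing, the barrier, counted from the separated molecules, moves by 0.0 kcal/mol on the way from the gas phase into the SMD (solvation model based on density) continuum model of toluene, at B3LYP-D3(BJ)/def2-SVP, in electronic energy: the two values count as about the same.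

Where does the step lead? The step carries a reaction energy of -56.9 kcal/mol at ωB97M-V/def2-TZVP//B3LYP-D3(BJ)/def2-SVP in the gas phase, in electronic energy, between the minima at the two ends of the path. The geometry level gives a reaction energy of -53.6 kcal/mol at B3LYP-D3(BJ)/def2-SVP in the gas phase, in electronic energy, between the minima at the two ends of the path. The calculation also holds a reaction energy of -60.7 kcal/mol at ωB97M-V/def2-TZVP//B3LYP-D3(BJ)/def2-SVP in the gas phase, in electronic energy, between the separate, relaxed molecules of the two sides. The blind forecast of -50.0 kcal/mol for the reaction energy in electronic energy between the separate, relaxed molecules of the two sides at ωB97M-V/def2-TZVP//B3LYP-D3(BJ)/def2-SVP in the gas phase was 10.7 kcal/mol too high.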